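Two aryl groups sit on the ring of this reactant, and you can read them straight off the drawing: `Fc1ccc(-[c:2]2[n:6][n:7][n:1](-c3ccccc3)[n:5]2)cc1>>Fc1ccc([C:2]#[N+:5][N-:1]c2ccccc2)cc1.[N:6]#[N:7]`. The ring is five-membered, with one carbon and four nitrogens, and only two of its atoms carry a substituent. C2 bears a phenyl ring with fluorine para to the point of attachment, and N1 bears a plain phenyl ring. As drawn, from left to right, this step is a loss of dinitrogen from a 2,5-disubstituted tetrazole to a nitrile imine.

What is linked to what? Walk round the ring from C2: C2 is joined to N6, N6 to N7, N7 to N1, N1 to N5, and N5 back to C2. The two substituted atoms are therefore separated on one side by N5 alone, and on the other side by the pair N6 and N7, which carry nothing at all.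

Which bonds change? Two bonds break: C2-N6 and N1-N7. Those two cuts release N6 and N7 from the ring as a unit, and they leave as dinitrogen, `[N:6]#[N:7]`, in which N7-N6 is a triple bond.

And what is left behind? The other product is an open chain, `Fc1ccc([C:2]#[N+:5][N-:1]c2ccccc2)cc1`, in which C2, N5 and N1 stand in a row. What is new in it is the triple bond C2-N5, with C2 still bearing the fluorinated aryl group. N5 carries a formal positive charge, and N1, still bearing its phenyl group, carries a formal negative charge.

Gas phase, electronic energies, barriers from the reactant at its lowest located minimum; the geometries come from B3LYP-D3(BJ)/def2-SVP. 39.2 kcal/mol at B3LYP/def2-SVP, 39.2 kcal/mol at B3LYP-D3(BJ)/def2-SVP: this step's barrier moves by 0.0 kcal/mol between the two. In its class, 171 steps computed alike, the same change comes to -0.1 kcal/mol in the median and to between -0.6 kcal/mol and +0.2 kcal/mol in eight of ten: this step lies inside that span. A small median move, -0.1 kcal/mol: what counts on a next step of this class computed alike is the allowance, 0.5 kcal/mol around the barrier at B3LYP/def2-SVP with the median added: it held in eight of ten or more of these steps. For this step too the sum came within the allowance: 39.1 kcal/mol, 0.1 kcal/mol from its barrier at B3LYP-D3(BJ)/def2-SVP; with nothing added the two barriers lie 0.0 kcal/mol apart; this step is itself among the 171 steps counted.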